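Which of the two possible ring closures between `COC(=O)N=[N+]=[N-]` and `CC#CC(F)(F)F` has the lower barrier, and by how much?

The answer starts from the groups on the reacting atoms. In `COC(=O)[N:5]=[N+:3]=[N-:9]` the ester group sits on N5, at one end of the azide chain N5, N3, N9, and the other end, N9, carries no group. In `C[C:1]#[C:8]C(F)(F)F` the triple bond C1-C8 has a methyl group on C1 and a trifluoromethyl group on C8. Both products hold a five-membered ring with three nitrogens and two carbons.

Path 1 is `COC(=O)[N:5]=[N+:3]=[N-:9].C[C:1]#[C:8]C(F)(F)F>>COC(=O)[n:5]1[n:3][n:9][c:8](C(F)(F)F)[c:1]1C`: N5-C1 forms and N9-C8 forms, giving `COC(=O)[n:5]1[n:3][n:9][c:8](C(F)(F)F)[c:1]1C`, with the methyl group on the ring carbon bonded to the ester-bearing N5. Path 2 is `COC(=O)[N:5]=[N+:3]=[N-:9].C[C:1]#[C:8]C(F)(F)F>>COC(=O)[n:5]1[n:3][n:9][c:1](C)[c:8]1C(F)(F)F`: N5-C8 forms and N9-C1 forms, giving `COC(=O)[n:5]1[n:3][n:9][c:1](C)[c:8]1C(F)(F)F`, with the trifluoromethyl group on the ring carbon bonded to N5. The same four atoms react on both paths, and the pairing is what differs.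

From the structures alone, the forecaster reasoned that the ester group would pull density away from the azide. The forecaster reasoned that the trifluoromethyl group would withdraw electrons and leave C1 as the carbon that wants a nucleophile. It argued that N5 would carry the larger share of the donor orbital, and that pairing N5 with C1 would give path 1. The forecaster thought that path 2 would force the trifluoromethyl group and the ester group to be neighbours as the ring closed. The forecaster judged that the orbital bias would be muted since both molecules would be electron-poor. The forecaster expected that path 1 would have the lower barrier, and that this muted bias would keep the gap to path 2 in check.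

For the energies, the level is ωB97M-V/def2-TZVP//B3LYP-D3(BJ)/def2-SVP in the gas phase, the energies are given in electronic energy and a barrier is counted from the separated molecules, unless something else is named. On the two barriers, the blind forecast that path 1 would have the lower barrier holds: the barrier in electronic energy above the separated molecules at ωB97M-V/def2-TZVP//B3LYP-D3(BJ)/def2-SVP in the gas phase on path 2, 21.2 kcal/mol, is higher than that on path 1, 19.8 kcal/mol. The blind forecast of 2.0 kcal/mol for the gap by which path 1 would lie below the other, both barriers taken in electronic energy above the separated molecules at ωB97M-V/def2-TZVP//B3LYP-D3(BJ)/def2-SVP in the gas phase, came out 0.6 kcal/mol too large, which counts as a hit. In the calculation, path 1 is favoured over path 2, of the paths computed, and the barrier in electronic energy above the separated molecules at ωB97M-V/def2-TZVP//B3LYP-D3(BJ)/def2-SVP in the gas phase of path 2 lies 1.4 kcal/mol above that of path 1.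

Next come the two transition states, with both new bonds in view. The charges are IAO charges and the bond orders are of Wiberg's kind, in the IAO basis, at B3LYP-D3(BJ)/def2-SVP. The transition state is early in both paths. Take path 1: N5-C1 has covered 20% of the way to its product bond order at the transition state of path 1, and N9-C8 has covered 23% of the way to its product bond order. At the transition state of path 1, N9-C8 and N5-C1 are about equally far along. On path 2, N5-C8 has covered 22% of the way to its product bond order at the transition state of path 2, and N9-C1 has covered 24% of the way to its product bond order. At the transition state of path 2, N9-C1 and N5-C8 are about equally far along.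

The charges on the two azide ends are the next question. The charge on N5 at the transition state of path 1, -0.23 e, and that at the transition state of path 2, -0.21 e, are about the same, and the charge on N9 at the transition state of path 1, -0.09 e, is more positive than that at the transition state of path 2, -0.12 e. On the alkyne carbons, path 1 shows C1 with a charge of 0.08 e at the transition state of path 1 and C8 with a charge of -0.15 e. Path 2 shows C8 with a charge of -0.09 e at the transition state of path 2 and C1 with a charge of 0.02 e.

For the two products, the reaction energy in electronic energy between the separate, relaxed molecules of the two sides at ωB97M-V/def2-TZVP//B3LYP-D3(BJ)/def2-SVP in the gas phase on path 2, -63.6 kcal/mol, is higher than that on path 1, -67.8 kcal/mol. Finally, the barrier in electronic energy above the separated molecules at B3LYP-D3(BJ)/def2-SVP in the gas phase on path 1, 13.5 kcal/mol, is lower than that on path 2, 14.6 kcal/mol.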